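The reactant `C[C:2](=O)[O:5]N[N:6]=[O:8]` carries an acetyl group: C2 bears a methyl group and a carbonyl oxygen, and it is joined through O5 to a nitrogen with one hydrogen. That nitrogen is bonded in turn to N6, which ends the chain in a double bond to O8. In the product `C[C:2](=O)[O:8][n:6]1[nH][o:5]1` the acetyl group has changed its oxygen. C2 is now attached to O8, while O5 has become a member of a three-membered ring made up of O5, N6 and the nitrogen that keeps its hydrogen.

Read from the two drawings, the step requires the following. C2-O5 breaks, C2-O8 forms, and O5-N6 forms, which closes the small ring. N6-O8, drawn double in the reactant, drops to a single bond. The methyl group, the carbonyl oxygen on C2 and the N-H bond are drawn alike on both sides. At the saddle point the reacting atoms C2, O5, N6 and O8 form a ring of four atoms. The saddle point and the minima on both sides of it were optimised at B3LYP-D3(BJ)/def2-SVP in the gas phase; each further level enters as a single point on those structures.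

Two questions are open. How high is the barrier of this acyl shift at the level that supplied the structures? What do the other two levels return for the same saddle point and the same minima? A convention comes before any energy: unless something else is named, an energy here is an electronic energy at B3LYP-D3(BJ)/def2-SVP in the gas phase, and a barrier is counted from the minimum at the reactant end of the path.

For the barrier, keeping the structures of the saddle point and of the minima on both sides as B3LYP-D3(BJ)/def2-SVP gave them, the barrier in electronic energy above the minimum at the reactant end of the path in the gas phase is 80.5 kcal/mol at B3LYP-D3(BJ)/def2-SVP, 81.1 kcal/mol at B3LYP/def2-SVP and 78.5 kcal/mol at ωB97M-V/def2-TZVP.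

The reaction energies are a separate matter. The level of the geometries yields a 55.5 kcal/mol reaction energy in electronic energy between the minima at the two ends of the path at B3LYP-D3(BJ)/def2-SVP in the gas phase. With the dispersion term left out, the result is a 55.3 kcal/mol reaction energy in electronic energy between the minima at the two ends of the path at B3LYP/def2-SVP//B3LYP-D3(BJ)/def2-SVP in the gas phase. The third level assigns a 50.2 kcal/mol reaction energy in electronic energy between the minima at the two ends of the path at ωB97M-V/def2-TZVP//B3LYP-D3(BJ)/def2-SVP in the gas phase.

What remains is how each change of level acts on the barrier. As for the dispersion term, at B3LYP-D3(BJ)/def2-SVP, in electronic energy, the D3(BJ) dispersion term moves the barrier, counted from the minimum at the reactant end of the path, by 0.7 kcal/mol, which counts as about the same. As for the third level, going from B3LYP-D3(BJ)/def2-SVP to ωB97M-V/def2-TZVP//B3LYP-D3(BJ)/def2-SVP, in electronic energy in the gas phase, lowers the barrier, counted from the minimum at the reactant end of the path, by 2.0 kcal/mol.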